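What sits on the reacting atoms of `C[C@]1(Br)C[C@@H:4]2[C:5](=O)[O:1][C@H:8]1[CH:6]=[CH:7]2`? C5 carries the carbonyl oxygen and is bonded to O1 and to C4. O1 links on to C8, and C8 stands next to the ring carbon that bears the bromine and the methyl group. C4 stands next to the methylene group. C4 is joined to C7 and C8 to C6, and C7-C6 is the double bond of the ring. The carbon ring runs through C4, C7, C6, C8, the bromine-bearing carbon and the methylene carbon, and C5 and O1 bridge it.

Which bonds must change? The step as drawn is `C[C@]1(Br)C[C@@H:4]2[C:5](=O)[O:1][C@H:8]1[CH:6]=[CH:7]2>>O=[C:5]=[O:1].C[C@]1(Br)C[CH:4]=[CH:7][CH:6]=[CH:8]1`. As drawn, from left to right, this step is a retro-Diels-Alder loss of carbon dioxide from the bicyclic adduct of a 2-pyrone and an alkene. C4-C5 and C8-O1 break. O1-C5 rises to a double bond, and so do C4-C7 and C6-C8, while C7-C6 drops to a single bond. The products are `O=C=O`, built from the bridge, and the ring `C[C@@]1(Br)C=CC=CC1`.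

What would one expect from these structures alone? The forecaster reasoned that C8-O1 could lengthen while carboxylate character grew at O1 and allylic cation character spread over C8, C6 and C7. It mistakenly judged C4-C5 to be a bond to an unactivated ring carbon (C4 is in fact allylic), so it expected C8-O1 to change first. The forecaster pictured one transition state and no intermediate, so it expected a single stage. The forecaster reasoned that both bonds would have to stretch before the new double bond and the diene conjugation paid back, so it expected a transition state midway. The forecaster judged the bromine and the methyl group to be spectators, so it expected a barrier near that of a plain bridged lactone.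

Two conventions come in here: unless something else is named, an energy here is an electronic energy at B3LYP-D3(BJ)/def2-SVP in the gas phase and a barrier is counted from the minimum at the reactant end of the path, and the charges are IAO charges and the bond orders are of Wiberg's kind, in the IAO basis.

Where does the transition state lie? The transition state is reached at 52% of the stretch of the path in which the bonds change. Take C4-C5 and C8-O1 at that point: 52% of the way along the stretch of the path in which the bonds change, the electronic energy at B3LYP-D3(BJ)/def2-SVP in the gas phase lies 30.9 kcal/mol above the minimum at the reactant end of the path; C4-C5 measures 1.75 Å (bond order 0.63), C8-O1 measures 2.23 Å (0.25). The blind forecast that the transition state would be central holds: judged by how far the bond changes have come at the transition state, 53% on average (under 40% early, over 60% late), the transition state is central; the per cent of the stretch says where it lies on the way, which is another measure.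

Do C4-C5 and C8-O1 change together or one after the other? The blind forecast that C8-O1 would change before C4-C5 along the path holds: along the path C8-O1 changes before C4-C5. C8-O1 is half changed at 37% of the stretch of the path in which the bonds change, and C4-C5 is half changed at 62% of that stretch.

How many stages does the path have? The blind forecast that the path would run in one stage holds: the path has a single stage.

What remains of the two bonds? Then C4-C5 and C8-O1 once more: 98% of the way along the stretch of the path in which the bonds change, the electronic energy at B3LYP-D3(BJ)/def2-SVP in the gas phase lies 10.5 kcal/mol above the minimum at the reactant end of the path; C4-C5 measures 2.38 Å (bond order 0.08), C8-O1 measures 2.51 Å (0.02). From the point at 98% of that stretch the energy has 22.7 kcal/mol yet to fall to the minimum at the product end of the path. The step comes with a -12.2 kcal/mol reaction energy in electronic energy between the minima at the two ends of the path at B3LYP-D3(BJ)/def2-SVP in the gas phase.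

How high is the barrier? The calculation finds a barrier that comes to 38.9 kcal/mol in electronic energy above the minimum at the reactant end of the path at ωB97M-V/def2-TZVP//B3LYP-D3(BJ)/def2-SVP in the gas phase. The path's own profile has a barrier that comes to 30.9 kcal/mol in electronic energy above the minimum at the reactant end of the path at B3LYP-D3(BJ)/def2-SVP in the gas phase. The blind forecast of 33.0 kcal/mol for the barrier in electronic energy above the minimum at the reactant end of the path at B3LYP-D3(BJ)/def2-SVP in the gas phase came out 2.1 kcal/mol too high.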